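On seeing `O=c1o[cH:3][cH:5][cH:1][cH:7]1.c1cc([CH:2]=[CH2:9])ccn1>>O=C1O[C@H:3]2[CH:5]=[CH:1][C@@H:7]1[C@H:2](c1ccncc1)[CH2:9]2`, the forecaster reasoned that the lactone ring would act as the four-carbon component and that the vinyl group would act as the two-carbon component. As drawn, from left to right, this step is a Diels-Alder reaction of a 2-pyrone with an alkene. Partner A is `O=c1[cH:7][cH:1][cH:5][cH:3]o1`, which bears C1, C3, C5 and C7, and partner B is `[CH2:9]=[CH:2]c1ccncc1`, which bears C2 and C9.

What can be read off the drawing alone? Two bonds form, C7-C2 and C3-C9, and no bond is drawn as broken. C1-C5 rises to a double bond, while C5-C3, C7-C1 and C2-C9 each drop to a single bond. C3 stands next to the ring oxygen and C7 next to the carbonyl carbon. C2 bears the pyridine ring and C9 is a methylene end. Three things then need an answer: how the new bonds compare, where the transition state lies between the two ends of the path, and how high it stands.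

The forecaster reasoned that the oxygen beside C3 would push electron density into the ring, but it mistook C7 for the electron-poorer end, which in this diene is C3. It thought the pyridine ring would draw electrons away from the vinyl group and, mistakenly, that this would make C9 the nucleophilic end and C2 the electrophilic end; such a ring in fact makes C9 the electrophilic end. On those premises, the forecaster judged that the pairing of C3 with C9 and C7 with C2 would be only moderately complementary. The forecaster expected C3-C9 to run ahead at the open methylene end, and it expected C7-C2 to lag at the carbon bearing the ring and to be the longer bond. Both bonds should still lie in the usual range, so the transition state should be central overall. On the height, partner A should have to give up the stabilisation of its partly aromatic ring. Partner B should have to give up the conjugation of its vinyl group with the pyridine ring. The forecaster argued that charge transfer would give only modest help against these costs.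

Now each question in turn, beginning with the geometry. Does a single saddle point connect the two sides? The optimised structure has a single imaginary frequency of 546i cm-1, and the path runs in one stage.

How far apart do C7 and C2 stand there? The saddle point shows C7-C2 measuring 2.43 Å at the transition state. The forecast of 2.40 Å for C7-C2 is 0.03 Å shorter than the calculated value and counts as a hit. The same question goes to the other new bond. The calculation has C3-C9 measuring 2.01 Å. The forecast of 2.15 Å for C3-C9 is 0.14 Å longer than the calculated value and counts as a hit.

Those distances belong to one point of the path, so what can they be set against? The product has C7-C2 measuring 1.58 Å at the product end of the path and C3-C9 measuring 1.54 Å.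

How much bonding do the distances at the saddle point carry? The bond orders are of Wiberg's kind, in the IAO basis and the charges are IAO charges, at B3LYP-D3(BJ)/def2-SVP. Between the forming carbons, the bond order of C7-C2 at the transition state, 0.28, is smaller than that of C3-C9, 0.49. And the bonds already present in the drawing? Within partner A, the structure has a bond order of 1.48 for C1-C5 at the transition state, a bond order of 1.40 for C7-C1 and a bond order of 1.29 for C5-C3. Partner B keeps a bond order of 1.41 for C2-C9.

How much of the road from start to end has each forming bond covered? C7-C2 has made 30% of its change in bond order, and C3-C9 has made 50% of its change in bond order. The two forming bonds have made 40% of their change in bond order on average. The blind forecast that the transition state would be central does not hold: the transition state is early.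

What does the motion across the saddle point itself look like? C7-C2 makes up 21% of the stretching of the two forming bonds in the imaginary mode, and C3-C9 makes up 79% of the stretching of the two forming bonds in the imaginary mode. Along the path C7-C2 lags behind C3-C9.

That settles the shape, and the energy remains. What follows is electronic energy at ωB97M-V/def2-TZVP on geometries from B3LYP-D3(BJ)/def2-SVP in the gas phase wherever nothing else is named, with each barrier counted from the separated molecules.

What separates the filled orbitals of one partner from the empty orbitals of the other? The gap from the HOMO of partner A to the LUMO of partner B at B3LYP-D3(BJ)/def2-SVP, 5.1 eV, and the gap from the HOMO of partner B to the LUMO of partner A at B3LYP-D3(BJ)/def2-SVP, 5.1 eV, are about the same.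

What does the deformation of each partner cost, and what does their contact pay back? The 22.6 kcal/mol of electronic energy to distort partner A, the 10.8 kcal/mol of electronic energy to distort partner B and the electronic interaction energy of -19.8 kcal/mol between them add up to the barrier of 13.6 kcal/mol in electronic energy above the separated molecules at B3LYP-D3(BJ)/def2-SVP in the gas phase.

Where does the whole step end? The step as a whole comes to a reaction energy of -29.0 kcal/mol in electronic energy between the separate, relaxed molecules of the two sides at ωB97M-V/def2-TZVP//B3LYP-D3(BJ)/def2-SVP in the gas phase.

One height remains. The reacting pair meets an 18.0 kcal/mol barrier in electronic energy above the separated molecules at ωB97M-V/def2-TZVP//B3LYP-D3(BJ)/def2-SVP in the gas phase. The blind forecast of 25.0 kcal/mol for the barrier in electronic energy above the separated molecules at ωB97M-V/def2-TZVP//B3LYP-D3(BJ)/def2-SVP in the gas phase lies 7.0 kcal/mol over the calculated value.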